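`C[N+:2]([C-:6](c1cccc(Cl)c1)[CH:5]=[CH2:1])=[CH2:3]>>C[N:2]1[C:6](c2cccc(Cl)c2)=[CH:5][CH2:1][CH2:3]1`

`C[N+:2]([C-:6](c1ccccc1F)[CH:5]=[CH2:1])=[CH2:3]>>C[N:2]1[C:6](c2ccccc2F)=[CH:5][CH2:1][CH2:3]1`

Read from left to right, both reactions drawn here are of one class: each is a 1,5-electrocyclisation of a C-vinyl azomethine ylide.

Both the 3-chlorophenyl member and the 2-fluorophenyl member keep one reacting frame. In each reactant, N2 bears a methyl group and the formal positive charge, and it is doubly bonded to the methylene carbon C3. N2 is also singly bonded to C6, which bears the formal negative charge. C6 carries a vinyl group made up of C5 and C1, with C1 as its methylene end. In both members C3-C1 forms, joining the two methylene ends. No bond breaks as drawn. N2-C3 drops to a single bond, C5-C1 drops to a single bond, and C6-C5 rises to a double bond. The one group that differs is the aryl group, which stands directly on C6. C6 is no end of C3-C1; it is an end of C6-C5, and it is bonded to N2. The 3-chlorophenyl member has a chlorine atom at the meta position of that aryl ring. The 2-fluorophenyl member has a fluorine atom at the ortho position, on the ring carbon next to the one bonded to C6. Each product is a five-membered ring of four carbons and one nitrogen, with the methyl group on the nitrogen, a carbon-carbon double bond in the ring, and the aryl group on one end of that double bond.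

Which barrier is the lower is said only for gaps over 1.0 kcal/mol; either member's barrier starts from the reactant at its lowest located minimum; the barriers are told in electronic energy, all of them at B3LYP-D3(BJ)/def2-SVP; each structure is the one optimised in the gas phase, and the solvent model is laid on it by a single point.

The 3-chlorophenyl member comes to a barrier of 10.8 kcal/mol in the gas phase, the 2-fluorophenyl member to one of 12.0 kcal/mol: the 3-chlorophenyl member has the lower one, by 1.2 kcal/mol.

The barriers in a conductor-like polarizable continuum model of toluene are 10.8 kcal/mol for the 3-chlorophenyl member and 11.9 kcal/mol for the 2-fluorophenyl member; the 3-chlorophenyl member's is the lower by 1.1 kcal/mol.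

From the gas phase to the conductor-like model of toluene the 3-chlorophenyl member's barrier moves by 0.0 kcal/mol and the 2-fluorophenyl member's by -0.1 kcal/mol; taken as the 2-fluorophenyl member's barrier less the 3-chlorophenyl member's, the gap is +1.2 kcal/mol in the gas phase and +1.1 kcal/mol in the conductor-like model of toluene, a move of 0.1 kcal/mol.

Among 123 counted pairs that 79 reactions of the class form, the same change of medium moves a barrier by 0.1 kcal/mol in the median and a pair's gap by 0.1 kcal/mol, sizes without sign; eight of ten gaps move by 0.5 kcal/mol or less; of the 61 pairs whose gap is called in the gas phase, the order is kept in the conductor-like model of toluene by 52, turned round by none and too close to call for 9; this pair is one of those counted.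

Should a further pair of this class come up, what the gap is in the gas phase serves as the estimate in the conductor-like model of toluene, and 0.5 kcal/mol is what eight of ten keep within; against a gap's 0.1 kcal/mol, a barrier's own median move is 0.1 kcal/mol: no more; what is counted is how the change of medium carries through a pair, not the error of the continuum model.

This pair's own move of the gap, 0.1 kcal/mol, lies within the 0.5 kcal/mol of eight in ten; the order of the two holds, with the 3-chlorophenyl member the lower in the gas phase as in the conductor-like model of toluene.

How often such an estimate holds was counted on some computed cases of the class; for further cases it may hold less often.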